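Bonds to make and break in `[H]/N=[C:6](/C/[CH:1]=[N:7]/O)[NH2:8]>>[H]/N=[C:6]1/C[C@H:1]([NH2:8])[N:7]1O`: N8-C1 and C6-N7 form, C6-N8 breaks, and C1-N7 drops to a single bond. What is called its class here: steps of two public data sets, computed anew, whose bonds form, break and change in order between the same elements and in the same pattern as this one's. Now the molecules, one at a time. The reactant, `[H]/N=[C:6](\[NH2:8])C/[CH:1]=[N:7]/O`, is a single open chain of three carbons with an amidine at one end and an oxime at the other. C6 is the amidine carbon: it carries the amino nitrogen N8, an imine nitrogen with its one hydrogen, and a methylene carbon. That methylene links C6 to C1, the oxime carbon. C1 bears one hydrogen and a double bond to N7, and N7 bears a hydroxy group. Nothing else sits on the chain: no further substituent, and no formal charge anywhere. The amino group changes its carbon: N8 comes off C6 and ends up on C1, with both its hydrogens still on it. N7 keeps its link to C1 and takes C6 as a new partner. At the saddle point the reacting atoms N8, C1, N7 and C6 form a ring of four atoms. The imine nitrogen, the methylene carbon and the hydroxy group are spectators: no bond to any of them changes, and no hydrogen changes place. The product, `[H]/N=[C:6]1/C[C@H:1]([NH2:8])[N:7]1O`, is an isomer of the reactant and holds a new ring of four atoms: C6, the methylene carbon, C1 and N7. C1 now bears the amino group and is drawn as a stereocentre, and N7 is a ring nitrogen bearing the hydroxy group. Barriers from the minimum at the reactant end of the path, in electronic energy, in the gas phase, on geometries optimised at B3LYP-D3(BJ)/def2-SVP. The barrier of this step: 83.0 kcal/mol at B3LYP/def2-SVP; 82.1 kcal/mol at B3LYP-D3(BJ)/def2-SVP; the move, -0.9 kcal/mol. Over 101 steps of the class, computed alike, that change has a median of -0.6 kcal/mol; its middle eight tenths run from -1.7 kcal/mol to +0.2 kcal/mol: this step lies inside that span. A next step of this class computed alike: its barrier at B3LYP/def2-SVP plus the class's median, give or take 1.1 kcal/mol, is what to expect at B3LYP-D3(BJ)/def2-SVP: it held in eight of ten or more of these steps. For this step the sum is 82.4 kcal/mol and the barrier at B3LYP-D3(BJ)/def2-SVP 82.1 kcal/mol: 0.3 kcal/mol apart, within the allowance; taken as it is, the barrier at B3LYP/def2-SVP misses that at B3LYP-D3(BJ)/def2-SVP by 0.9 kcal/mol; this step is one of the 101 steps counted.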